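`COC(=O)O[C:4]1=[C:6](C)[CH2:5]S[CH2:1]1>>COC(=O)O[c:4]1[c:6](C)[cH:5]s[cH:1]1.[H][H]`

`COc1ccc([C:4]2=[C:6](C)[CH2:5]S[CH2:1]2)cc1>>COc1ccc(-[c:4]2[c:6](C)[cH:5]s[cH:1]2)cc1.[H][H]`

Each of the two reactions drawn here, read from left to right, is a loss of dihydrogen from a five-membered ring (a 1,4-elimination across the ring).

The single change between the two structures is the group on C4: the methoxycarbonyloxy member carries a methoxycarbonyloxy group there, bound through an oxygen atom, and the 4-methoxyphenyl member carries a 4-methoxyphenyl group, bound through a carbon atom of its benzene ring. All else in the two reactants is the same. Each is a five-membered ring of one sulfur atom and four carbon atoms, with a double bond between C4 and C6 and a methyl group on C6. C1 and C5 are methylene carbons, each bonded to the sulfur atom; C1 is also bonded to C4, and C5 to C6. In both reactions H5-C5 and C1-H1 break and H5-H1 forms, so one hydrogen atom from each methylene carbon ends up in a single molecule. C6-C4 drops to a single bond, while C5-C6 and C4-C1 each rise to a double bond. C4 bears no reacting hydrogen atom. The changed group therefore sits next to C1, a carbon that gives up a hydrogen atom, and C6 stands between C4 and C5. The products are dihydrogen and, for each member, a thiophene that keeps both substituents on their atoms.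

Gaps of 1.0 kcal/mol or less are left uncalled; no structure is optimised anew for either level: the geometries are those of B3LYP-D3(BJ)/def2-SVP; all barriers here are electronic energies in the gas phase; the two barriers have the same kind of zero: the reactant at its lowest located minimum.

The barriers at B3LYP-D3(BJ)/def2-SVP are 61.9 kcal/mol for the methoxycarbonyloxy member and 59.6 kcal/mol for the 4-methoxyphenyl member; between the two lies a gap of 2.3 kcal/mol, the 4-methoxyphenyl member being the lower.

At B3LYP-D3(BJ)/def2-TZVP one finds a barrier of 62.3 kcal/mol for the methoxycarbonyloxy member and of 59.8 kcal/mol for the 4-methoxyphenyl member: the two lie 2.5 kcal/mol apart, and the 4-methoxyphenyl member has the lower barrier.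

The barriers move by +0.4 kcal/mol for the methoxycarbonyloxy member and by +0.2 kcal/mol for the 4-methoxyphenyl member between B3LYP-D3(BJ)/def2-SVP and B3LYP-D3(BJ)/def2-TZVP; the gap, the 4-methoxyphenyl member's barrier less the methoxycarbonyloxy member's, goes from -2.3 kcal/mol to -2.5 kcal/mol: a move of 0.2 kcal/mol.

With 245 pairs of 213 reactions of this class counted, by size, the median move is 0.9 kcal/mol for a barrier and 0.1 kcal/mol for a gap, and eight gaps of ten move by 0.2 kcal/mol or less; where the gap is called at B3LYP-D3(BJ)/def2-SVP, in 72 pairs, the order holds at B3LYP-D3(BJ)/def2-TZVP in 68, turns in none and is too close to call in 4; this pair is among those counted.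

When a further pair of the class is taken up, what the gap is at B3LYP-D3(BJ)/def2-SVP serves as the estimate at B3LYP-D3(BJ)/def2-TZVP, and eight of ten stay within 0.2 kcal/mol of that; a barrier by itself moves by 0.9 kcal/mol in the median, at least twice as far as a gap (0.1 kcal/mol); the 0.2 kcal/mol comes from the spread of the gaps' moves and says nothing of the error of either level.

Here the gap moves by 0.2 kcal/mol, which is within the allowance of 0.2 kcal/mol; the order of the two holds, with the 4-methoxyphenyl member the lower at B3LYP-D3(BJ)/def2-SVP as at B3LYP-D3(BJ)/def2-TZVP.

How often such an estimate holds was counted on some computed cases of the class; for further cases it may hold less often.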